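The bonds that have to be made and broken are read from the reaction as drawn: `CO[C:7]1=[CH:8]C[CH:4]=[CH:3]1.C[CH:1]=[O:2]>>CO[C:7]1=[CH:3][C@@H:4]2C[C@H:8]1[C@H:1](C)[O:2]2`. As drawn, from left to right, this step is a hetero-Diels-Alder reaction of a diene with a heterodienophile.

Two bonds form, C8-C1 and C4-O2. No connection between two atoms breaks; what is gone are three double bonds. C1-O2 drops to a single bond, C8-C7 drops to a single bond, and C3-C4 drops to a single bond, while C7-C3 rises to a double bond. On the left stand two molecules. One is a cyclopentadiene, a five-membered carbon ring in which C3 and C7 are directly joined and a methylene group links C8 to C4. The ring carries a methoxy group on C7, an inner carbon of the diene, and C8, C3 and C4 each bear one hydrogen. The other molecule is acetaldehyde, in which C1 bears a methyl group and one hydrogen, and O2 is bonded to C1 alone. On the right stands one bicyclic molecule with C4 and C8 as bridgeheads, linked by three bridges: the methylene group, the pair C3 and C7, and the pair O2 and C1. The ring closed by the two new bonds has six atoms: C8, C7, C3, C4, O2 and C1.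

All energies are electronic energies in the gas phase; by reaction energy is meant the difference between the separate, relaxed molecules of the two sides; only the level of the energy changes: the geometries are those of B3LYP-D3(BJ)/def2-SVP. The reaction energy of this step is -4.4 kcal/mol at B3LYP/def2-SVP, -11.1 kcal/mol at B3LYP-D3(BJ)/def2-SVP; the shift is -6.7 kcal/mol. Within the class, over 648 counted steps, the shift has its median at -6.7 kcal/mol; -8.3 kcal/mol to -5.1 kcal/mol holds eight of ten; this step, one of those counted, lies inside that span. Given a further step of the class, the estimate of the reaction energy at B3LYP-D3(BJ)/def2-SVP is the value at B3LYP/def2-SVP less 6.7 kcal/mol; the margin is 1.6 kcal/mol (how far the span above reaches from its median); that margin is on the change of level alone. On this step -4.4 kcal/mol less 6.7 kcal/mol gives -11.1 kcal/mol, which is the value computed at B3LYP-D3(BJ)/def2-SVP to the tenth.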